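`C[N:6]([SiH3:5])[C:7](c1ccncc1)=[O:3]>>C/[N:6]=[C:7](\c1ccncc1)[O:3][SiH3:5]`

`C[N:6]([SiH3:5])[CH:7]=[O:3]>>C/[N:6]=[CH:7]/[O:3][SiH3:5]`

Each of the two reactions drawn here, read from left to right, is a 1,3-shift of a silyl group from nitrogen to oxygen.

In both reactions the same four atoms react: the silicon atom Si5 of the silyl group, the amide nitrogen N6, the carbonyl carbon C7 and the carbonyl oxygen O3. Each reactant is an amide whose nitrogen N6 bears a methyl group and the silyl group, with a double bond between C7 and O3 and a single bond between N6 and C7. The Si5-O3 bond forms and the Si5-N6 bond breaks. In the same step the N6-C7 bond rises to a double bond and the C7-O3 bond drops to a single bond. The one group that differs stands on C7. The 4-pyridyl member carries there a six-membered ring with one ring nitrogen, joined to C7 through the ring carbon para to that nitrogen; the hydrogen member carries a hydrogen atom. C7 neither gains nor loses a neighbour, and it is bonded to both N6 and O3, the two atoms that exchange the bond to Si5. Each product is a silyl imidate: O3 bears the silyl group and joins C7 by a single bond, and N6 bears the methyl group and joins C7 by a double bond.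

All barriers here are electronic energies from one level, B3LYP-D3(BJ)/def2-SVP; for either member a barrier is the height above the reactant at its lowest located minimum; gaps of 1.0 kcal/mol or less are left uncalled; both media use one set of geometries, optimised in the gas phase. In the gas phase the barrier is 12.5 kcal/mol for the 4-pyridyl member and 16.5 kcal/mol for the hydrogen member, a gap of 4.0 kcal/mol with the 4-pyridyl member as the lower. For the 4-pyridyl member the barrier in a conductor-like polarizable continuum model of acetonitrile is 13.1 kcal/mol, for the hydrogen member it is 16.8 kcal/mol; the gap is 3.7 kcal/mol, and the lower barrier is the 4-pyridyl member's. Between the gas phase and the conductor-like model of acetonitrile the two barriers move by +0.6 kcal/mol (the 4-pyridyl member) and +0.3 kcal/mol (the hydrogen member); the gap between the two, counted as the hydrogen member's barrier less the 4-pyridyl member's, changes from +4.0 kcal/mol to +3.7 kcal/mol, by 0.3 kcal/mol. For the 244 pairs counted in this class, which 171 reactions make up, a barrier's move has a median size of 0.8 kcal/mol, a gap's move one of 0.2 kcal/mol, and eight of ten gaps move by no more than 0.5 kcal/mol; counted over the 162 pairs whose gap is called in the gas phase: the same order in the conductor-like model of acetonitrile in 152, the other order in none, too close to call in 10; the count takes in this pair too. With a further pair of the class in view, the gap in the gas phase stands for the gap in the conductor-like model of acetonitrile, give or take 0.5 kcal/mol in eight cases of ten; against a gap's 0.2 kcal/mol, a barrier's own median move is 0.8 kcal/mol: twice as much or more; what is counted is what the change of medium does to a pair's gap, not the error of the continuum model. With 0.3 kcal/mol, the move of this pair's gap lies within the allowance of 0.5 kcal/mol; the 4-pyridyl member has the lower barrier in the gas phase and in the conductor-like model of acetonitrile alike: the order holds.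

How often such an estimate holds was counted on some computed cases of the class; for further cases it may hold less often.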